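Groups first, straight off the drawing: `COC(=O)C[C:8]1=[C:3](C(F)(F)F)[N:2](C)[C:4](=[O:9])[C:5]1=O>>COC(=O)C[C:8](/[C:3](C(F)(F)F)=[N:2]/C)=[C:5]=O.[C-:4]#[O+:9]`. N2 carries a methyl group, C3 next to it carries a trifluoromethyl group, and C8 carries the methylene arm of the ester. C4 and C5 are neighbouring carbonyl carbons in the five-membered ring, with O9 on C4. The step drawn here, read from left to right, is a loss of carbon monoxide from a pyrrole-2,3-dione to an imidoylketene. Two bonds break, N2-C4 and C4-C5, and C4 leaves with O9 as carbon monoxide. In the open chain N2-C3 rises to a double bond, C5-C8 rises to a double bond and C8-C3 drops to a single bond.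

What would one expect from this? The forecaster reasoned that two carbonyl dipoles forced side by side in a small ring would destabilise the reactant. It expected this to bring the barrier down. The forecaster reasoned that the reaction energy would come from trading two single bonds for the very strong triple bond of carbon monoxide plus a ketene and an imine. It expected a gain from opening the ring and a loss of cyclic conjugation. The forecaster concluded that the electronic energy should be uphill.

Convention for these notes: unless something else is named, an energy here is an electronic energy at ωB97M-V/def2-TZVP on geometries from B3LYP-D3(BJ)/def2-SVP in the gas phase, and a barrier is counted from the reactant at its lowest located minimum. The climb to the saddle point comes to a 48.7 kcal/mol barrier in electronic energy above the reactant at its lowest located minimum at ωB97M-V/def2-TZVP//B3LYP-D3(BJ)/def2-SVP in the gas phase. The blind forecast of 38.0 kcal/mol for the barrier in electronic energy above the reactant at its lowest located minimum at ωB97M-V/def2-TZVP//B3LYP-D3(BJ)/def2-SVP in the gas phase was 10.7 kcal/mol too low.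

Now the other kinds of energy, one at a time, starting from that electronic number. The first stop is a 45.4 kcal/mol barrier in electronic energy with zero-point energy above the reactant at its lowest located minimum at ωB97M-V/def2-TZVP//B3LYP-D3(BJ)/def2-SVP in the gas phase. What comes after it is the heat taken up at constant pressure in going from the reactant to the saddle point. The next stop is a 46.1 kcal/mol barrier in enthalpy above the reactant at its lowest located minimum at ωB97M-V/def2-TZVP//B3LYP-D3(BJ)/def2-SVP in the gas phase. Then comes a 43.7 kcal/mol barrier in free energy (harmonic, 1 atm) above the reactant at its lowest located minimum at ωB97M-V/def2-TZVP//B3LYP-D3(BJ)/def2-SVP in the gas phase. Handling the low modes differently leads to a 44.4 kcal/mol barrier in free energy (low modes after Grimme, 1 atm) above the reactant at its lowest located minimum at ωB97M-V/def2-TZVP//B3LYP-D3(BJ)/def2-SVP in the gas phase. Switching the standard state gives a 43.7 kcal/mol barrier in free energy (harmonic, 1 M) above the reactant at its lowest located minimum at ωB97M-V/def2-TZVP//B3LYP-D3(BJ)/def2-SVP in the gas phase and a 44.4 kcal/mol barrier in free energy (low modes after Grimme, 1 M) above the reactant at its lowest located minimum at ωB97M-V/def2-TZVP//B3LYP-D3(BJ)/def2-SVP in the gas phase.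

Where does the count start? Every barrier so far starts at the reactant's lowest minimum. The minimum at the end of the path is a second start, and counting from it gives a 48.8 kcal/mol barrier in electronic energy above the minimum at the reactant end of the path at ωB97M-V/def2-TZVP//B3LYP-D3(BJ)/def2-SVP in the gas phase.

Last, where the step leads. The step has a reaction energy in electronic energy between the minima at the two ends of the path at ωB97M-V/def2-TZVP//B3LYP-D3(BJ)/def2-SVP in the gas phase that comes to 32.0 kcal/mol. The step also has a reaction energy in electronic energy between the separate, relaxed molecules of the two sides at ωB97M-V/def2-TZVP//B3LYP-D3(BJ)/def2-SVP in the gas phase that comes to 30.5 kcal/mol. Another entry is a reaction energy in electronic energy between the minima at the two ends of the path at B3LYP-D3(BJ)/def2-SVP in the gas phase that comes to 40.9 kcal/mol. The blind forecast of 12.0 kcal/mol for the reaction energy in electronic energy between the separate, relaxed molecules of the two sides at ωB97M-V/def2-TZVP//B3LYP-D3(BJ)/def2-SVP in the gas phase was 18.5 kcal/mol too low.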